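Notes to self on what "the barrier" means for this cycloaddition. Start with the drawings. The diene `[CH2:7]=[CH:6][C:1](=[CH2:3])Cl` carries a chlorine on C1, and C1 sits between the methylene end C3 and C6. The aldehyde `[O:9]=[CH:8]c1cccs1` has a thiophene ring attached to C8, next to O9. C7-C8 forms and C3-O9 forms, which closes the six-membered ring of `Cl[C:1]1=[CH:6][CH2:7][C@H:8](c2cccs2)[O:9][CH2:3]1`. C7-C6 drops to a single bond, C1-C3 drops to a single bond, C8-O9 drops to a single bond, and C6-C1 rises to a double bond. The reacting atoms form a ring of six atoms at the transition state, endo.

The forecaster reasoned that a plain aldehyde with no acid helper should react sluggishly with such a diene. It reasoned that the chlorine activates the diene only weakly. The forecaster thought that conjugation with the thiophene ring makes the carbonyl group less electrophilic. For the reaction energy it reasoned that trading two pi bonds for two sigma bonds should release energy, but that the lost conjugation of the aldehyde would trim the gain.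

Convention before any energy: what follows is electronic energy at ωB97M-V/def2-TZVP on geometries from B3LYP-D3(BJ)/def2-SVP in the gas phase wherever nothing else is named, with each barrier counted from the separated molecules. For the saddle point I get a barrier of 28.5 kcal/mol in electronic energy above the separated molecules at ωB97M-V/def2-TZVP//B3LYP-D3(BJ)/def2-SVP in the gas phase. The blind forecast of 27.0 kcal/mol for the barrier in electronic energy above the separated molecules at ωB97M-V/def2-TZVP//B3LYP-D3(BJ)/def2-SVP in the gas phase lies 1.5 kcal/mol under the calculated value and counts as a hit. On the product side, the blind forecast of -20.0 kcal/mol for the reaction energy in electronic energy between the separate, relaxed molecules of the two sides at ωB97M-V/def2-TZVP//B3LYP-D3(BJ)/def2-SVP in the gas phase lies 3.0 kcal/mol over the calculated value.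

Now the kinds of energy. Zero-point energy is the vibrational energy that a molecule keeps even in its lowest vibrational state. With that term included, going from electronic energy to electronic energy with zero-point energy at B3LYP-D3(BJ)/def2-SVP in the gas phase raises the barrier, counted from the separated molecules, by 1.7 kcal/mol. For the enthalpy, going from electronic energy to enthalpy at B3LYP-D3(BJ)/def2-SVP in the gas phase moves the barrier, counted from the separated molecules, by 0.9 kcal/mol, which counts as about the same. Next, going from electronic energy to free energy (harmonic, 1 atm) at B3LYP-D3(BJ)/def2-SVP in the gas phase raises the barrier, counted from the separated molecules, by 14.9 kcal/mol. The saddle point then shows a barrier of 43.4 kcal/mol in free energy (harmonic, 1 atm) above the separated molecules at ωB97M-V/def2-TZVP//B3LYP-D3(BJ)/def2-SVP in the gas phase. Treating the low modes differently gives a barrier of 44.2 kcal/mol in free energy (low modes after Grimme, 1 atm) above the separated molecules at ωB97M-V/def2-TZVP//B3LYP-D3(BJ)/def2-SVP in the gas phase. Changing the standard state gives a barrier of 42.3 kcal/mol in free energy (low modes after Grimme, 1 M) above the separated molecules at ωB97M-V/def2-TZVP//B3LYP-D3(BJ)/def2-SVP in the gas phase.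

Now the levels: on the geometries optimised at B3LYP-D3(BJ)/def2-SVP, the saddle point's and those of the minima on both sides, the barrier in electronic energy above the separated molecules in the gas phase comes to 22.9 kcal/mol at B3LYP-D3(BJ)/def2-SVP, 23.8 kcal/mol at PBE0-D3(BJ)/def2-TZVP, 26.3 kcal/mol at ωB97X-D/def2-SVP, 30.2 kcal/mol at ωB97X-D/def2-TZVP and 28.5 kcal/mol at ωB97M-V/def2-TZVP. Against the geometry's own level, going from B3LYP-D3(BJ)/def2-SVP to ωB97X-D/def2-TZVP//B3LYP-D3(BJ)/def2-SVP, in electronic energy in the gas phase, raises the barrier, counted from the separated molecules, by 7.3 kcal/mol. Solvent models close the notes. Going from the gas phase to a conductor-like polarizable continuum model of acetonitrile at B3LYP-D3(BJ)/def2-SVP, in electronic energy, raises the barrier, counted from the separated molecules, by 1.7 kcal/mol. Going from the gas phase to the SMD (solvation model based on density) continuum model of toluene at B3LYP-D3(BJ)/def2-SVP, in electronic energy, moves the barrier, counted from the separated molecules, by 0.6 kcal/mol, which counts as about the same.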